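`Cc1ccc([C@@:9]2(C)[CH2:4][CH:3]=[N:2]2)cc1>>Cc1ccc(/[C:9](C)=[N:2]/[CH:3]=[CH2:4])cc1`

`CC(=O)O[C@:9]1(C)[CH2:4][CH:3]=[N:2]1>>CC(=O)O/[C:9](C)=[N:2]/[CH:3]=[CH2:4]`

Read from left to right, both reactions drawn here are of one class: each is a four-electron ring opening of a 1-azetine.

What stays the same in both reactions is the starting skeleton: the 4-methylphenyl member and the acetoxy member each begin as a four-membered ring of one nitrogen and three carbons, with one double bond in the ring. Going round that ring, N2 is double-bonded to C3, C3 carries one hydrogen and is joined to the methylene carbon C4, and C4 is joined to the fully substituted carbon C9, which closes the ring back to N2. C9 also bears a methyl group in both members. The drawn change is common to the two reactions: C4-C9 breaks and no new bond forms between atoms that were apart. C4-C3 rises to a double bond, N2-C9 rises to a double bond, and C3-N2 drops to a single bond. The one group that is changed stands directly on C9, an atom that loses a bond. In the 4-methylphenyl member it is a benzene ring joined to C9 through a ring carbon, with a methyl group at the para position. In the acetoxy member it is joined to C9 through an oxygen atom that carries an acetyl group. Each product is an open chain with a vinyl group, C3 and C4, on N2, and C9 retains its methyl group and the group that varies.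

Two barriers that lie 1.0 kcal/mol or less apart count as too close to call; both members' barriers are counted from the reactant at its lowest located minimum; the kind of energy and the level stay the same throughout: electronic energy, at B3LYP-D3(BJ)/def2-SVP; no structure is optimised anew in the solvent model: the geometries are the gas-phase ones.

In the gas phase one finds a barrier of 30.0 kcal/mol for the 4-methylphenyl member and of 28.8 kcal/mol for the acetoxy member: the two lie 1.2 kcal/mol apart, and the acetoxy member has the lower barrier.

In a conductor-like polarizable continuum model of acetonitrile, the 4-methylphenyl member has a barrier of 30.2 kcal/mol and the acetoxy member one of 30.1 kcal/mol; at 0.1 kcal/mol apart the two are too close to call.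

Set against the gas phase, the conductor-like model of acetonitrile moves the 4-methylphenyl member's barrier by +0.2 kcal/mol and the acetoxy member's by +1.3 kcal/mol; the gap between the two, counted as the acetoxy member's barrier less the 4-methylphenyl member's, changes from -1.2 kcal/mol to -0.1 kcal/mol, by 1.1 kcal/mol.

With 399 pairs of 336 reactions of this class counted, a gap moves by 0.4 kcal/mol in the median where a barrier moves by 0.4 kcal/mol (sizes alone), and by 0.9 kcal/mol or less in eight pairs of ten; where the gap is called in the gas phase, in 266 pairs, the order holds in the conductor-like model of acetonitrile in 248, turns in none and is too close to call in 18; this pair is among those counted.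

Where a further pair of the class comes in, the gap in the conductor-like model of acetonitrile is usually found within 0.9 kcal/mol of the gap in the gas phase; a barrier by itself moves by 0.4 kcal/mol in the median, no further than a gap (0.4 kcal/mol); none of these numbers says how accurate the continuum model is.

Worked on this pair: a move of 1.1 kcal/mol, beyond the allowance of 0.9 kcal/mol; and the order that is called in the gas phase cannot be called in the conductor-like model of acetonitrile.

How often such an estimate holds was counted on some computed cases of the class; for further cases it may hold less often.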